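Can you walk me through this step, bond by bond, and tell me how high its barrier is?

Let's begin with the drawing: `CC(C)O/[C:5](=[CH:10]/[CH-:8][N+:6]#[C:2]C)[CH3:4]>>CC(C)O[C:5](/[CH:10]=[CH:8]\[N:6]=[CH:2]\C)=[CH2:4]`. On the left, C5 carries an isopropoxy group and the methyl carbon C4, and it is double-bonded to C10. C10 is joined to C8, the carbon with the formal negative charge. C8 sits on N6, which has the formal positive charge and a triple bond to C2, and C2 carries a methyl group of its own. On the right, C5 still has its isopropoxy group, C4 has become a methylene end, and C2 holds the former H4 beside its methyl group.

As drawn, from left to right, this step is a [1,6] shift of hydrogen from a methyl group, cis to the dipole on the far carbon of the vinyl group, to the nitrile carbon of a C-vinyl nitrile ylide, giving a 2-azatriene.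

Now set the two sides against each other. H4 sits on C4 on the left and on C2 on the right, so H4-C4 breaks and H4-C2 forms. In the same step, C4-C5 rises to a double bond, C10-C8 rises to a double bond, C5-C10 drops to a single bond and C2-N6 drops from a triple to a double bond.

Bond orders will help from here on, and charges are IAO charges and bond orders are Wiberg bond orders in the IAO basis, at B3LYP-D3(BJ)/def2-SVP. What is still open? How long are the two bonds to H4 at the top of the path? How far has each one come? Does the hydrogen move in one event and the backbone in another? Where does the top lie between reactant and product?

Take the lengths. The path opens with H4-C4 measuring 1.10 Å at the reactant end of the path and closes with H4-C2 measuring 1.11 Å at the product end of the path. Between those ends the calculation places lengths of 1.43 Å for H4-C2 and 1.32 Å for H4-C4 at the transition state.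

How far has each bond come? H4-C4 has covered 45% of the way to its product bond order, and H4-C2 has covered 44% of the way to its product bond order. H4-C4 and H4-C2 are about equally far along at the transition state. The two bonds show an H4-C4 bond order of 0.52 at the transition state and an H4-C2 bond order of 0.41.

What about the backbone? The calculation has a C4-C5 bond order of 1.23, a C5-C10 bond order of 1.44 and a C10-C8 bond order of 1.32. On the nitrogen side there is an N6-C8 bond order of 1.42. As for separate events, along the path the bonds change in one stage.

Does H4 change its charge on the way up? The optimised structures give a charge of 0.14 e on H4 at the reactant end of the path and a charge of 0.13 e on H4 at the transition state.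

That leaves the position of the top. The two forming and breaking bonds have made 44% of their change in bond order on average, and the transition state is central.

Now for the energy, how high is the climb, and where does the step end? What follows is electronic energy at ωB97M-V/def2-TZVP on geometries from B3LYP-D3(BJ)/def2-SVP in the gas phase, with each barrier counted from the minimum at the reactant end of the path, wherever nothing else is named. The climb comes out as a 14.1 kcal/mol barrier at ωB97M-V/def2-TZVP//B3LYP-D3(BJ)/def2-SVP in the gas phase, in electronic energy, above the minimum at the reactant end of the path. The step closes with a -23.4 kcal/mol reaction energy at ωB97M-V/def2-TZVP//B3LYP-D3(BJ)/def2-SVP in the gas phase, in electronic energy, between the minima at the two ends of the path.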